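`CCC(=O)[C@:9]1(C)[CH:8]=[CH:3][CH2:2][S:1]1(=O)=O>>CCC(=O)/[C:9](C)=[CH:8]/[CH:3]=[CH2:2].O=[S:1]=O`

`COc1ccc([C@:9]2(C)[CH:8]=[CH:3][CH2:2][S:1]2(=O)=O)cc1>>COc1ccc(/[C:9](C)=[CH:8]/[CH:3]=[CH2:2])cc1.O=[S:1]=O`

Each of the two reactions drawn here, read from left to right, is a cheletropic loss of sulfur dioxide from a 3-sulfolene to a diene.

What stays the same in both reactions is the five-membered ring, made of one sulfur and four carbons and holding one carbon-carbon double bond. S1 carries two oxygens and is bonded to the methylene carbon C2 and to the fully substituted carbon C9. C2 is bonded to C3, C3 is double-bonded to C8, and C8 is bonded to C9, which completes the ring. C9 also carries a methyl group in both molecules.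

Two bonds break, C9-S1 and C2-S1, and S1 leaves with its two oxygens as sulfur dioxide. In the carbon chain left behind, C9-C8 rises to a double bond, C3-C2 rises to a double bond, and C8-C3 drops to a single bond.

The one group that is changed sits directly on C9, an atom that loses its bond to S1. In the propanoyl member it is a propanoyl group, attached to C9 through its carbonyl carbon, with an ethyl chain on the other side of that carbonyl. In the 4-methoxyphenyl member it is a benzene ring, attached to C9 through one ring carbon, with a methoxy group on the ring carbon opposite.

The carbon product is a diene with a methylene end at C2 and, at C9, the methyl group and the changed group. From the propanoyl member this diene is also a ketone, and from the 4-methoxyphenyl member it is also an aryl ether.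

Both members' barriers are counted from the reactant at its lowest located minimum; two barriers that lie 1.0 kcal/mol or less apart count as too close to call; the kind of energy and the medium stay the same throughout: electronic energy, in the gas phase; each structure is the one optimised at B3LYP-D3(BJ)/def2-SVP, whatever the level of its energy.

At B3LYP/def2-SVP, the propanoyl member has a barrier of 18.2 kcal/mol and the 4-methoxyphenyl member one of 16.1 kcal/mol; the 4-methoxyphenyl member's is the lower by 2.1 kcal/mol.

At B3LYP-D3(BJ)/def2-SVP the calculation gives 19.3 kcal/mol for the propanoyl member and 17.2 kcal/mol for the 4-methoxyphenyl member: the two lie 2.1 kcal/mol apart, and the 4-methoxyphenyl member has the lower barrier.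

Set against B3LYP/def2-SVP, B3LYP-D3(BJ)/def2-SVP moves the propanoyl member's barrier by +1.1 kcal/mol and the 4-methoxyphenyl member's by +1.1 kcal/mol: taken as the 4-methoxyphenyl member's barrier less the propanoyl member's, the gap is -2.1 kcal/mol before the change and after, the same to the tenth.

For the 397 pairs counted in this class, which 293 reactions make up, the same change of level moves a barrier by 0.7 kcal/mol in the median and a pair's gap by 0.5 kcal/mol, sizes without sign; eight of ten gaps move by 1.1 kcal/mol or less; 246 of the pairs have a gap that is called at B3LYP/def2-SVP: at B3LYP-D3(BJ)/def2-SVP the order is kept in 192 of these, turned round in none and too close to call in 54; this pair is among those counted.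

Where a further pair of the class comes in, take the gap at B3LYP/def2-SVP as the estimate of the gap at B3LYP-D3(BJ)/def2-SVP, usually to within 1.1 kcal/mol; the barriers themselves move somewhat further: 0.7 kcal/mol in the median against 0.5 kcal/mol, less than twice as far; how true either level is lies outside these numbers.

The gap of this pair moves by 0.0 kcal/mol, which lies within the 1.1 kcal/mol that covers eight cases of ten; the pair's order holds: the 4-methoxyphenyl member has the lower barrier at B3LYP/def2-SVP and at B3LYP-D3(BJ)/def2-SVP.

How often such an estimate holds was counted on some computed cases of the class; for further cases it may hold less often.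

With the geometries unchanged, a better level, ωB97M-V/def2-TZVP, gives barriers of 33.7 kcal/mol for the propanoyl member and 31.8 kcal/mol for the 4-methoxyphenyl member.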